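What can be read off the drawing before any number is asked for? The reactant `C/[N:2]=[C:8](\O)[CH:9]=[C:7](C)C` is a chain of four reacting atoms: N2, C8, C9 and C7. N2 carries a methyl group, C8 carries a hydroxy group, C9 bears one hydrogen, and C7 bears two methyl groups. The product `C[N:2]1[C:7](C)(C)[CH:9]=[C:8]1O` holds the same four atoms in a four-membered ring. C7-N2 forms. C8-N2 drops to a single bond, C8-C9 rises to a double bond, and C7-C9 drops to a single bond. No bond of the drawing breaks.

What would one expect from this alone? The forecaster reasoned that a four-electron closure to a small ring should demand a twisting of both chain ends. It reasoned that the ring product should lie above the open chain, so the closure should be costly. The forecaster inferred from this that the transition state would be late. It thought that the double bonds would shift along with the one new bond, so the path should run in one stage.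

A sceptic first needs to know what the numbers mean. On the energies: unless something else is named, an energy here is an electronic energy at B3LYP-D3(BJ)/def2-SVP in the gas phase, and a barrier is counted from the minimum at the reactant end of the path. On the bonds: bond orders are Wiberg bond orders in the IAO basis.

Where do N2 and C7 stand at the start of the stretch in which the bonds change, and what has been paid by then? The calculation gives a point there: at 2% of the stretch of the path in which the bonds change the electronic energy at B3LYP-D3(BJ)/def2-SVP in the gas phase is 37.2 kcal/mol above the minimum at the reactant end of the path, with C7-N2 at 2.38 Å (bond order 0.12).

The next thing to know is where the top of the path lies. According to the calculation, the transition state comes at 46% of the stretch of the path in which the bonds change. How high is it? The calculation gives a barrier of 46.5 kcal/mol in electronic energy above the minimum at the reactant end of the path at B3LYP-D3(BJ)/def2-SVP in the gas phase. Does a second method on the same geometry say something else? It gives a barrier of 46.1 kcal/mol in electronic energy above the minimum at the reactant end of the path at ωB97M-V/def2-TZVP//B3LYP-D3(BJ)/def2-SVP in the gas phase. On the height, the blind forecast of 42.0 kcal/mol for the barrier in electronic energy above the minimum at the reactant end of the path at B3LYP-D3(BJ)/def2-SVP in the gas phase came out 4.5 kcal/mol too low.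

What remains to look at beyond the top is the separation of N2 and C7 on the way to the ring. The calculation has a point on that side: at 75% of the stretch of the path in which the bonds change the electronic energy at B3LYP-D3(BJ)/def2-SVP in the gas phase is 40.4 kcal/mol above the minimum at the reactant end of the path, with C7-N2 at 1.81 Å (bond order 0.75).

Two questions are still open. On the place of the transition state, the blind forecast that the transition state would be late does not hold: judged by how far the bond changes have come, the transition state is central. On the shape of the path, the forecast that the path would run in one stage holds: the path has a single stage.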